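How high is the barrier for this step: `O(C1CCCC1)c1[c:8]c(N(C(C)=O)C[CH:5]=[CH2:6])c([N+]([O-])=O)cc1C(OC)=O>>c1c(c(OC2CCCC2)[c:8]2c(N(C[C@@H:5]2[CH2:6])C(C)=O)c1[N+]([O-])=O)C(=O)OC`?

In the reactant C8 is the ring carbon that carries the radical. One neighbour of C8 bears the nitrogen, the other the cyclopentyloxy group. The nitrogen holds an acetyl group and the allyl group, whose double bond joins C5 and C6. The nitro group stands on the ring next to the nitrogen-bearing carbon, and the methyl ester group next to the carbon with the cyclopentyloxy group.

This is a five-membered ring closure by an aryl radical onto an allyl group.

Which bonds change? C5-C8 forms. C6-C5 falls to a single bond, and in the product the radical stands on C6, the methylene end.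

How far apart are C5 and C8 in the transition structure, and what has happened to the allyl double bond there? That double bond has a C6-C5 separation of 1.33 Å in the path's first minimum. Across the forming bond the calculation shows C5-C8 at 2.26 Å in the transition structure, beside C6-C5 at 1.35 Å in the transition structure. The new ring carries C5-C8 of length 1.52 Å in the path's last minimum, beside C6-C5 at 1.48 Å at the product end of the path.

How high is the climb to that transition state? The source of the energies and coordinates is OrbMol v2, which is a neural network potential. Throughout, the measure is gas-phase electronic energy, from the reactant-side minimum. The step faces a barrier of 4.0 kcal/mol. The path was traced from a single initial conformer.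

And where does the step finish? For the whole step the calculation yields a reaction energy of -31.2 kcal/mol from the first minimum to the last. The potential was trained to match ωB97M-V with def2-TZVPD.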